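Student: How does `CCNC(=O)OC` turn into the ring compound `CO[C@@]1(O)CCN1` in a single step, and which of its bonds moves when?

Let us begin at the reactant end, with every bond still as drawn. With labels the reaction is `CO[C:3](NC[CH3:2])=[O:5]>>CO[C@:3]1([OH:5])NC[CH2:2]1`. The reactant is an open chain. C3 is the carbonyl carbon; it carries the methoxy group, the nitrogen and the doubly bonded oxygen O5. The nitrogen bears an ethyl group, and C2 is the methyl carbon at the end of that group. H2 is one of the hydrogens on C2.

Now compare this with the product. There C2 is joined to C3, so a ring has closed: C3, the nitrogen, the methylene carbon and C2, four atoms as drawn. H2 has left its carbon and sits on O5, which is now a hydroxyl oxygen. Reading off the changes one by one: C2-C3 forms, O5-H2 forms, C2-H2 breaks, and C3-O5 drops to a single bond. The reacting atoms C2, C3, O5 and H2 form a ring of four atoms at the transition state.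

That leaves several questions open. Does the hydrogen move while the carbon-carbon bond closes, or do these events come one after the other? Where on the path does the transition state lie? And how high is the barrier?

Two conventions are needed before we walk the path. On energies: energies are given in electronic energy at B3LYP-D3(BJ)/def2-SVP in the gas phase, unless something else is named, and a barrier is counted from the minimum at the reactant end of the path. On bonds: by bond order is meant the Wiberg bond order in the IAO basis.

Look at the start of the stretch, and in particular at where H2 stands between C2 and O5 and at the distance between the two carbons. In the computed path, 2% into the stretch of the path in which the bonds change, the electronic energy at B3LYP-D3(BJ)/def2-SVP in the gas phase stands at 28.7 kcal/mol above the minimum at the reactant end of the path; C2-C3 is 2.48 Å long (bond order 0.01), O5-H2 is 1.66 Å long (0.06), C2-H2 is 1.15 Å long (0.87).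

Next comes the question of sequence. For the hydrogen, along the path C2-H2 and O5-H2 change together. For the ring closure, along the path C2-H2 changes before C2-C3.

Where is the top of the path? According to the calculation, the transition state lies at 42% of the stretch of the path in which the bonds change. At that place on the path, at the transition state, O5-H2 is further along than C2-C3.

How high is it? The step has a 94.1 kcal/mol barrier in electronic energy above the minimum at the reactant end of the path at B3LYP-D3(BJ)/def2-SVP in the gas phase. A single-point energy on the same geometries yields a 93.6 kcal/mol barrier in electronic energy above the minimum at the reactant end of the path at ωB97M-V/def2-TZVP//B3LYP-D3(BJ)/def2-SVP in the gas phase.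

Finally, go to the product end of the stretch and look again at the same three bonds, above all at the distance between C2 and C3 and at what remains between C2 and H2. Here, 98% into the stretch of the path in which the bonds change, the electronic energy at B3LYP-D3(BJ)/def2-SVP in the gas phase stands at 76.2 kcal/mol above the minimum at the reactant end of the path; C2-C3 is 1.95 Å long (bond order 0.78), O5-H2 is 0.97 Å long (0.85), C2-H2 is 2.35 Å long (0.01).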